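Look first at what is drawn. In the dipole `CC(=O)/[CH:9]=[N+:7](/C)[CH2-:5]` the carbon C9 carries an acetyl group and one hydrogen, the nitrogen N7 carries a methyl group, and C5 is a bare methylene end with a formal negative charge, bonded to the formally positive N7. The alkene `N#C/[CH:2]=[CH:3]\C#N` has two carbons, C2 and C3. Each holds one cyano group and one hydrogen, and the two cyano groups are drawn cis. The acetyl group therefore sits right on a reacting carbon of the dipole, and the methylene end carries only hydrogens.

The reaction as drawn is `CC(=O)/[CH:9]=[N+:7](/C)[CH2-:5].N#C/[CH:2]=[CH:3]\C#N>>CC(=O)[C@@H:9]1[N:7](C)[CH2:5][C@@H:3](C#N)[C@H:2]1C#N`. Two bonds form, C9-C2 and C5-C3, and C2-C3 and C9-N7 each drop to a single bond. The product is a ring of five atoms with one nitrogen in it, and the methyl group stays on that nitrogen. Going round the ring, the carbon with the acetyl group stands beside a carbon with a cyano group.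

Both paths start from the same two molecules and make exactly these bonds. What separates them is a name. On the endo path the cyano reference group points to the side of the dipole's middle atom, and on the exo path it points away from that side. The endo path ends in `CC(=O)[C@H:9]1[C@H:2](C#N)[C@H:3](C#N)[CH2:5][N:7]1C` and the exo path in `CC(=O)[C@@H:9]1[C@H:2](C#N)[C@H:3](C#N)[CH2:5][N:7]1C`, two drawings that differ in the configuration at C9. Both transition states are s-cis in the acetyl group.

The forecaster reasoned that the question would come down to where the cyano groups sit relative to the acetyl group on C9. It reasoned, mistakenly, that on the endo path the cyano group on C2 would end up cis to the acetyl group across the new C9-C2 bond; as drawn, the two are trans in the endo product and cis in the exo product. The forecaster thought that the nitrogen ends of the cyano groups would carry partial negative charge. In the supposed cis arrangement, that charge should sit near the negatively charged carbonyl oxygen of the acetyl group. The forecaster judged that this repulsion would cost energy, and that the contact of the two supposedly cis groups would add to the bill. By the same mistake, it took the cyano groups on the exo path to point away from the acetyl group, though they lie on the same side as that group. On that mistaken picture, the only nearby group there would be the methyl on nitrogen, from which the exo cyano groups in fact point away. The forecaster expected that the exo path would have the lower barrier, and it guessed a size for that gap as well.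

The setting, unless another is named: electronic energy, ωB97M-V/def2-TZVP//B3LYP-D3(BJ)/def2-SVP, the gas phase, with a barrier measured from the separated molecules. On the barriers themselves, the blind forecast that the exo path would have the lower barrier does not hold: the barrier in electronic energy above the separated molecules at ωB97M-V/def2-TZVP//B3LYP-D3(BJ)/def2-SVP in the gas phase on the exo path, -2.0 kcal/mol, is higher than that on the endo path, -7.2 kcal/mol. In the calculation, the barrier in electronic energy above the separated molecules at ωB97M-V/def2-TZVP//B3LYP-D3(BJ)/def2-SVP in the gas phase of the exo path lies 5.2 kcal/mol above that of the endo path. The endo path is favoured over the exo path, of the paths computed. The blind forecast of 1.5 kcal/mol for the gap by which the exo path would lie below the other, both barriers taken in electronic energy above the separated molecules at ωB97M-V/def2-TZVP//B3LYP-D3(BJ)/def2-SVP in the gas phase, came out 6.7 kcal/mol too large.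

Now a look inside the two transition states, at the two new bonds and the four carbons at their ends. For this, by bond order is meant the Wiberg bond order in the IAO basis, by charge the IAO charge, at B3LYP-D3(BJ)/def2-SVP. The transition state is early in both paths. Set side by side at that point, the two paths are about the same in the share of its change in bond order that C9-C2 has made, the share of its change in bond order that C5-C3 has made, the charge on C9, the charge on C5, the charge on C2 and the charge on C3, all at the transition state.

Next come the two ring compounds at the end of each path. The reaction energy in electronic energy between the separate, relaxed molecules of the two sides at ωB97M-V/def2-TZVP//B3LYP-D3(BJ)/def2-SVP in the gas phase on the endo path, -57.3 kcal/mol, is lower than that on the exo path, -55.3 kcal/mol.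

The same two transition states also carry a second pair of barriers, from the method used for the geometries: the barrier in electronic energy above the separated molecules at B3LYP-D3(BJ)/def2-SVP in the gas phase on the exo path, -6.6 kcal/mol, is higher than that on the endo path, -10.9 kcal/mol.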